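The bonds to be made and broken can all be read from the drawing: `COC(OC)/[CH:9]=[CH:1]/[CH:2]=[CH:7]\[CH:6]=[C:8]=O>>COC(OC)[C@@H:9]1[CH:1]=[CH:2][CH:7]=[CH:6][C:8]1=O`. One new bond forms, C8-C9, and no bond breaks outright. Everything else is a shift of double bonds along the chain. C1-C9 drops to a single bond. C7-C2 drops to a single bond, and C8-C6 drops to a single bond. C2-C1 rises to a double bond, and C6-C7 rises to a double bond. The open chain as drawn carries three carbon-carbon double bonds and the product carries two, with the new ring bond C8-C9 making up the count.

Start at the ends of the chain. C8 is the ketene carbon: it has double bonds to C6 and to oxygen, and two neighbours only. C9 is the other end, an alkene carbon that carries a hydrogen and the dimethoxymethyl group. Between them stand C1, C2, C7 and C6, so the chain runs over six carbons from C9 to C8, and joining its ends closes a six-membered ring. The middle double bond, C7-C2, is drawn cis, with C1 and C6 on the same side of it, while C1-C9 is drawn trans. Any chemist planning this closure checks that cis link in the middle.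

Now the product. C8 is a ring ketone carbon bonded to C6, C9 and oxygen, and the carbon-oxygen double bond stands on both sides of the arrow. C9 is a saturated ring carbon with four neighbours: C1, C8, a hydrogen and the carbon of the side group. It is a stereocentre as drawn. The ring is a cyclohexadienone. The two methoxy groups and the carbon that bears them carry no labels, and no bond of theirs changes.

No structure was relaxed in a solvent: each number there rests on single points at the gas-phase geometries and is set against the gas phase; energies are electronic, at B3LYP-D3(BJ)/def2-SVP, the barrier counted from the minimum at the reactant end of the path; 0.5 kcal/mol or less counts as about the same. For this ring closure the calculation gives a barrier of 5.7 kcal/mol in the gas phase. Acetonitrile leaves the barrier unchanged to the tenth of a kcal/mol in the conductor-like model and leaves it unchanged to the tenth of a kcal/mol in SMD: both count as about the same as in the gas phase. Toluene leaves the barrier unchanged to the tenth of a kcal/mol in the conductor-like model and leaves it unchanged to the tenth of a kcal/mol in SMD: both count as about the same as in the gas phase. Acetonitrile and toluene leave the barrier about where the other does, 0.0 kcal/mol apart, both in the conductor-like model. The charges are IAO charges. The labelled atoms are the chain carbons C9, C1, C2, C7, C6 and C8, and the bonds that change at them are C8-C9, which forms, and C1-C9, C2-C1, C7-C2, C6-C7 and C8-C6 along the chain, which change order. The labelled atoms bear 0.12 e less charge, whatever its sign, at the transition state than at the reactant end of the path. In every 100 steps computed alike whose labelled atoms bear over 0.10 e less charge, signs aside, at the transition state, acetonitrile in the conductor-like model lowers the barrier in 31, raises it in 33 and leaves it about the same in 36: this step belongs to the 36 with about the same barrier; in SMD acetonitrile leaves this step's barrier about the same.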